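Here is today's case: `Cn1cc[n:3]c1.C=CC[CH2:2][Br:7]>>C=CC[CH2:2][n+:3]1ccn(C)c1.[Br-:7]`.

The forecaster thought of the lone pair on N3 straight away and reasoned that it would be the nucleophile.

As drawn, from left to right, this step is a Menshutkin-type alkylation of an azine or azole at nitrogen by an alkyl halide.

Partner A is `Cn1cc[n:3]c1`, which bears N3, and partner B is `C=CC[CH2:2][Br:7]`, which bears C2 and Br7.

Now read the drawing with me. The ring has five atoms, two of them nitrogen, and the methyl group stands on the nitrogen that is not N3. C2 is the end of the chain that bears Br7, and one methylene group stands between C2 and the double bond. N3-C2 forms and C2-Br7 breaks. The double bond is drawn on both sides of the arrow. On the right the ring carries a positive formal charge and bromine stands alone as an anion.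

What did the forecaster make of the carbon under attack? It judged C2 to be a simple primary carbon. It expected no direct conjugative help at C2 from a double bond one carbon removed. Bromide was thought to be a good leaving group.

How high would the climb be, then? The forecaster reasoned that the primary carbon and the good leaving group would hold the barrier down. It argued that a neutral nucleophile would keep the barrier up. The need to separate charge was thought to do the same.

And the transition state? The forecaster pictured the attack on C2 as roughly synchronous. It expected C2-Br7 to be stretched and N3-C2 to be still longer than its final bond. The structure should be central in its bond distances, you would have heard from the forecaster.

Now turn to the calculation, and begin with the shape of the path. The path has a single stage.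

Take the bond to bromine. The path begins with C2-Br7 measuring 2.00 Å at the reactant end of the path. Then comes C2-Br7 measuring 2.47 Å at the transition state. The forecast of 2.45 Å for C2-Br7 proved 0.02 Å too short, which counts as a hit.

What of the new bond? The path ends with N3-C2 measuring 1.47 Å at the product end of the path. The optimised structure has N3-C2 measuring 2.25 Å at the transition state. The forecast of 2.05 Å for N3-C2 proved 0.20 Å too short.

How do the three reacting atoms line up? The computed geometry has an angle N3-C2-Br7 of 162° at the transition state.

So how high is the climb? Here the level is ωB97M-V/def2-TZVP//B3LYP-D3(BJ)/ma-def2-SVP (with p functions on hydrogen) in a conductor-like polarizable continuum model of acetonitrile, energies are told in electronic energy and a barrier is measured from the complex of the two partners, save where something else is named; the geometries were optimised in that medium too. Starting from the separated molecules, you get a barrier that comes to 12.1 kcal/mol in electronic energy above the separated molecules at B3LYP-D3(BJ)/ma-def2-SVP (with p functions on hydrogen) in a conductor-like polarizable continuum model of acetonitrile. The figure to keep in mind for this step is a barrier that comes to 20.0 kcal/mol in electronic energy above the complex of the two partners at ωB97M-V/def2-TZVP//B3LYP-D3(BJ)/ma-def2-SVP (with p functions on hydrogen) in a conductor-like polarizable continuum model of acetonitrile. The blind forecast of 22.0 kcal/mol for the barrier in electronic energy above the complex of the two partners at ωB97M-V/def2-TZVP//B3LYP-D3(BJ)/ma-def2-SVP (with p functions on hydrogen) in a conductor-like polarizable continuum model of acetonitrile proved 2.0 kcal/mol too high, which counts as a hit.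

Where does that energy go? Pull the two partners apart at the top of the climb and look at each one alone. The electronic distortion energy of partner A at B3LYP-D3(BJ)/ma-def2-SVP (with p functions on hydrogen) in a conductor-like polarizable continuum model of acetonitrile, 0.2 kcal/mol, is smaller than that of partner B, 19.2 kcal/mol. Against that stands an electronic interaction energy of -7.4 kcal/mol between the two distorted partners at the transition state at B3LYP-D3(BJ)/ma-def2-SVP (with p functions on hydrogen) in a conductor-like polarizable continuum model of acetonitrile.

And what waits at the far end of the path? There you find a reaction energy of -25.8 kcal/mol in electronic energy between the minima at the two ends of the path at ωB97M-V/def2-TZVP//B3LYP-D3(BJ)/ma-def2-SVP (with p functions on hydrogen) in a conductor-like polarizable continuum model of acetonitrile.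

Next, go through the atoms one by one. The bond orders are of Wiberg's kind, in the IAO basis and the charges are IAO charges, at B3LYP-D3(BJ)/ma-def2-SVP (with p functions on hydrogen). For the leaving atom, compare Br7 with a charge of -0.15 e at the reactant end of the path with Br7 with a charge of -0.61 e at the transition state. For the carbon, compare C2 with a charge of -0.24 e at the reactant end of the path with C2 with a charge of -0.07 e at the transition state. For the ring nitrogen, compare N3 with a charge of -0.41 e at the reactant end of the path with N3 with a charge of -0.28 e at the transition state.

What do the two molecules do as wholes? Partner A has given up 0.21 e of charge at the transition state, and partner B has taken up 0.21 e of charge at the transition state.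

One question remains for you: how far have the bonds come? The optimised structure carries a bond order of 0.27 for N3-C2 at the transition state and a bond order of 0.51 for C2-Br7. Set against the whole change, N3-C2 stands at 29% of its change in bond order, and C2-Br7 stands at 47% of its change in bond order. The two forming and breaking bonds have made 38% of their change in bond order on average. The blind forecast that the transition state would be central does not hold: the transition state is early.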